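Given `C/[N:8]=[N+:9](\C)[N-:5]c1ccc(Br)cc1.Cl[C:7]#[CH:1]>>C[N:8]1[N:9](C)[N:5](c2ccc(Br)cc2)[CH:1]=[C:7]1Cl`, the bonds N8-C7 and N5-C1 have to be made: what else changes between the labelled atoms, and what does each molecule bring to the step?

As drawn, from left to right, this step is a 1,3-dipolar cycloaddition of an azimine to an alkyne.

The azimine `C/[N:8]=[N+:9](\C)[N-:5]c1ccc(Br)cc1` is an open chain of three nitrogen atoms. N8, at one end, carries a methyl group and is joined by a double bond to N9, the middle atom, which carries the second methyl group and a formal positive charge. N5, at the other end, is joined to N9 by a single bond, carries the formal negative charge and bears a phenyl ring with bromine para to N5. The alkyne `[CH:1]#[C:7]Cl` is chloroethyne: C7 bears the chlorine, C1 bears the hydrogen, and a triple bond joins the two carbons. The product `C[N:8]1[C:7](Cl)=[CH:1][N:5](c2ccc(Br)cc2)[N:9]1C` is one molecule with a ring of five atoms, running N8, N9, N5, C1, C7, and it is drawn with no formal charges. No bond between labelled atoms breaks. N8-N9 drops to a single bond. C7-C1, triple in the alkyne, stands as a double bond in the product. At the new bond N8-C7, the nitrogen with its methyl group meets the carbon with the chlorine. At the new bond N5-C1, the nitrogen with the bromophenyl ring meets the carbon with the hydrogen. N9 ends with three single bonds, to N8, to N5 and to its methyl group.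

The comparison is of electronic energies in the gas phase; one set of geometries, optimised at B3LYP-D3(BJ)/def2-SVP, serves both levels; reaction energies are differences between the separate, relaxed molecules of the two sides. This step's reaction energy reads -71.6 kcal/mol at B3LYP-D3(BJ)/def2-SVP and -62.4 kcal/mol at B3LYP-D3(BJ)/def2-TZVP: the reaction energy shifts by +9.2 kcal/mol. For this class (413 counted steps), the shift has a median of +9.5 kcal/mol, eight of ten from +7.8 kcal/mol to +11.4 kcal/mol; this step is among those counted and lies inside that span. For a further step in this class, the estimate of the reaction energy at B3LYP-D3(BJ)/def2-TZVP is the value at B3LYP-D3(BJ)/def2-SVP plus 9.5 kcal/mol, with a margin of 1.9 kcal/mol, as far as that span reaches from the median; the margin tells how well the one level can stand in for the other in this class, not how accurate either is. For this step the rule yields -71.6 kcal/mol plus 9.5 kcal/mol, that is -62.1 kcal/mol; the calculation at B3LYP-D3(BJ)/def2-TZVP has -62.4 kcal/mol; the two values lie 0.3 kcal/mol apart, inside the margin.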